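For the reaction `c1ccc([N+:1](=[CH2:5])[O-:3])cc1.NC(=O)[CH:8]=[CH2:6]>>NC(=O)[C@@H:8]1[O:3][N:1](c2ccccc2)[CH2:5][CH2:6]1`, which bonds change, and how high is the barrier of this step?

The ring of atoms in which the bonds change has five members at the transition state, running N1, O3, C8, C6, C5 and back to N1. Three of these atoms come from the nitrone on the left of the arrow. N1 carries the phenyl group and a formal positive charge, O3 is bonded to N1 and carries a formal negative charge, and C5 is a methylene end joined to N1 by a double bond. The other two come from the acrylamide. C6 is its terminal methylene carbon, C8 is the carbon that bears the amide group, and the two are joined by a double bond.

The product tells where each end goes. C5 is linked to C6 in the product, so C5-C6 forms. O3 is linked to C8 in the product, so O3-C8 forms. C5-N1 drops to a single bond, and C6-C8 drops to a single bond. N1-O3 is drawn as a single bond on both sides, and the formal charges on N1 and O3 are absent from the product as drawn. The drawn product is a saturated ring of five atoms with oxygen and nitrogen adjacent, an isoxazolidine, and C8 is a stereocentre in it. The transition state of this step is exo, with the amide carbonyl group s-cis to the reacting C6-C8 double bond.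

What remains is the height of the barrier. No structure was relaxed in a solvent: each number there rests on single points at the gas-phase geometries and is set against the gas phase; energies are electronic, at B3LYP-D3(BJ)/def2-SVP, the barrier counted from the complex of the two partners; 0.5 kcal/mol or less counts as about the same. The calculation gives the addition a barrier of 7.7 kcal/mol in the gas phase. Acetonitrile lowers the barrier by 0.2 kcal/mol in the conductor-like model and lowers it by 0.6 kcal/mol in SMD: the first counts as about the same as in the gas phase. The amide group stays bonded to C8 on both sides of the arrow. Toluene lowers the barrier by 0.1 kcal/mol in the conductor-like model and lowers it by 0.3 kcal/mol in SMD: both count as about the same as in the gas phase. The phenyl group stays on N1 on both sides of the arrow. In the conductor-like model the barrier comes out about the same in acetonitrile and in toluene: 0.1 kcal/mol apart. By charge is meant the IAO charge. The labelled atoms are N1, O3 and C5 of the nitrone and C6 and C8 of the acrylamide; at them C5-C6 and O3-C8 form, and C5-N1 and C6-C8 drop to a single bond. At the transition state the labelled atoms bear 0.21 e less charge, signs aside, than at the reactant end of the path. Take 100 steps computed alike whose labelled atoms bear over 0.10 e less charge, signs aside, at the transition state: acetonitrile in the conductor-like model lowers the barrier in 31 of them, leaves it about the same in 36 and raises it in 33; this step is among the 36 with about the same barrier; in SMD acetonitrile lowers this step's barrier.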